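`C/[CH:2]=[CH:7]/[CH:5]=[CH:9]/Cl.C[CH:4]=[O:1]>>C[C@@H:2]1[CH:7]=[CH:5][C@H:9](Cl)[O:1][C@@H:4]1C`

`C/[CH:2]=[CH:7]/[CH:5]=[CH:9]/C#N.C[CH:4]=[O:1]>>C[C@@H:2]1[CH:7]=[CH:5][C@H:9](C#N)[O:1][C@@H:4]1C`

As drawn, from left to right, either reaction is a hetero-Diels-Alder reaction of a diene with a heterodienophile.

Both reactions keep the same partner and the same diene skeleton. The partner is acetaldehyde, with a methyl group on the carbonyl carbon C4 and the carbonyl oxygen O1. The diene chain runs through C2, C7, C5 and C9, with double bonds C2-C7 and C5-C9 joined by the single bond C7-C5, and a methyl group stands on C2 at one end. In both reactions, two bonds form, C2-C4 and C9-O1, and no bond breaks as drawn. C2-C7, C5-C9 and C4-O1 each drop to a single bond, and C7-C5 rises to a double bond. The one group that is changed stands on C9, the other end of the diene, directly on an atom of the new C9-O1 bond. The chloro member carries a chlorine atom there, and the cyano member a cyano group bonded through its carbon. Each product is a six-membered ring of C2, C7, C5, C9, O1 and C4, with its double bond between C7 and C5 and methyl groups on C2 and C4. C9, bonded to the ring oxygen O1, bears the chlorine in the chloro member's product and the cyano group in the cyano member's.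

No lower barrier is named where the two lie within 1.0 kcal/mol; both media use one set of geometries, optimised in the gas phase; the zero of both barriers is the separated molecules; the barriers are given in electronic energy, all of them at B3LYP-D3(BJ)/def2-SVP.

The chloro member comes to a barrier of 21.9 kcal/mol in the gas phase, the cyano member to one of 25.8 kcal/mol; the gap is 3.9 kcal/mol, and the lower barrier is the chloro member's.

The chloro member's barrier stands at 22.7 kcal/mol and the cyano member's at 27.0 kcal/mol in a conductor-like polarizable continuum model of toluene, a gap of 4.3 kcal/mol with the chloro member as the lower.

The chloro member's barrier moves by +0.8 kcal/mol from the gas phase to the conductor-like model of toluene, the cyano member's by +1.2 kcal/mol; taken as the cyano member's barrier less the chloro member's, the gap is +3.9 kcal/mol in the gas phase and +4.3 kcal/mol in the conductor-like model of toluene, a move of 0.4 kcal/mol.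

For the 507 pairs counted in this class, which 515 reactions make up, 0.5 kcal/mol is the median size of a barrier's move and 0.3 kcal/mol that of a gap's; eight of ten gaps move by 0.7 kcal/mol or less; among the 355 pairs with a called gap in the gas phase the order is the same in the conductor-like model of toluene for 337, the other way round for none and too close to call for 18; this pair is among those counted.

For a further pair of this class, what the gap is in the gas phase serves as the estimate in the conductor-like model of toluene, and eight of ten stay within 0.7 kcal/mol of that; the barriers themselves move somewhat further: 0.5 kcal/mol in the median against 0.3 kcal/mol, less than twice as far; what is counted is what the change of medium does to a pair's gap, not the error of the continuum model.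

This pair's gap moves by 0.4 kcal/mol, within the allowance of 0.7 kcal/mol; the pair's order holds: the chloro member has the lower barrier in the gas phase and in the conductor-like model of toluene.

How often such an estimate holds was counted on some computed cases of the class; for further cases it may hold less often.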